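Look at the reaction as you find it drawn: `[N-:2]=[N+:4]=[O:1].C[C:7](C)=[CH:8]C1CC1>>C[C:7]1(C)[N:2]=[N:4][O:1][C@H:8]1C1CC1`. What sits on the two alkene carbons? C7 carries two methyl groups, and C8 carries one hydrogen and a cyclopropyl group, a three-membered carbon ring joined to C8 by a single bond. As drawn, from left to right, this step is a 1,3-dipolar cycloaddition of nitrous oxide to an alkene.

Now take the molecules one at a time. On the left you have two of them. The first is a chain of three atoms with N4 in the middle, double-bonded to both N2 and O1, and drawn with a negative charge on N2 and a positive charge on N4. The second is a hydrocarbon whose double bond joins C7 and C8. On the right you have one molecule, with a five-membered ring of C7, N2, N4, O1 and C8. Which bonds are new? O1-C8 forms at one end of the chain, and N2-C7 forms at the other. Which are gone? Two double bonds: C8-C7 drops to a single bond, and O1-N4 drops to a single bond. And the charges? Both formal charges of the left side are gone on the right. What surrounds the reacting carbons now? C8 holds O1, C7, its hydrogen and the cyclopropyl group, and the drawing gives this centre a defined configuration. C7 holds N2, C8 and the two methyl groups.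

Electronic energies in the gas phase are used throughout; one set of geometries, optimised at B3LYP-D3(BJ)/def2-SVP, serves both levels; each reaction energy is taken between the separate, relaxed molecules of the two sides. This step's reaction energy is -8.3 kcal/mol at B3LYP-D3(BJ)/def2-SVP and -4.5 kcal/mol at B3LYP-D3(BJ)/def2-TZVP, a shift of +3.8 kcal/mol. Within the class, over 284 counted steps, the median shift is +4.0 kcal/mol and eight of ten fall between +3.4 kcal/mol and +4.7 kcal/mol; this step, one of those counted, lies inside that span. Given a further step of the class, add 4.0 kcal/mol to the value at B3LYP-D3(BJ)/def2-SVP, and the result estimates that step's reaction energy at B3LYP-D3(BJ)/def2-TZVP, allowing 0.7 kcal/mol (how far that span reaches from its median); it is the shift's spread that the margin measures: how near either level comes to the true value is another matter. Worked on this step, -8.3 kcal/mol plus 4.0 kcal/mol makes -4.3 kcal/mol; at B3LYP-D3(BJ)/def2-TZVP the calculation gives -4.5 kcal/mol, a gap of 0.2 kcal/mol, inside the margin; taken over unchanged, the value at B3LYP-D3(BJ)/def2-SVP would lie 3.8 kcal/mol from the one at B3LYP-D3(BJ)/def2-TZVP. With the geometries unchanged, a better level, ωB97M-V/def2-TZVP, gives this step a reaction energy of -14.2 kcal/mol.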